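Read the groups off the drawing: `C[C:6](C)=[C:5](O)[C:7](=O)[CH2:3]C>>C[C:6](C)([C:5](O)=[C:7]=O)[CH2:3]C`. A carbon-carbon bond forms, a carbon-carbon bond breaks, a carbon-carbon single bond becomes a double bond and a carbon-carbon double bond becomes a single bond: this pattern the step shares with the other members of its class, steps that start from one molecule, all from two public data sets, all recomputed at one level. For the class it counts which bonds change and which of them share an atom, nothing else in the molecule; no member has more than 10 non-hydrogen atoms.

What sits at C6? Two methyl groups, and a double bond to C5. And at C5? A hydroxyl group and a single bond to C7, so the reactant is an enol. What does C7 carry? A carbonyl oxygen and a single bond to C3: this is a ketone carbon. And C3? It is the methylene carbon of an ethyl group, and the methyl end of that group lies outside the reacting atoms. Neither the reactant nor the product holds a ring as drawn.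

Now, which bonds change? C3-C7 breaks. C3-C6 forms, at the carbon with the two methyl groups. C5-C6 drops to a single bond, and C5-C7 rises to a double bond. At the saddle point, C3, C5, C6 and C7 are the four atoms of a ring.

What is new in the product? A ketene unit: C7 bears two double bonds, one to C5 and one to its oxygen. C6 is a quaternary carbon, bearing the ethyl group, two methyl groups and C5.

The two barriers are taken from the minimum at the reactant end of the path; one level serves throughout, B3LYP-D3(BJ)/def2-SVP, for geometries and harmonic frequencies too; free energies are for an ideal gas at 1 atm, 298.15 K; in this class one molecule passes through the saddle point. Three terms lead from the electronic barrier to the free energy of activation: zero-point energy, thermal enthalpy, and minus the temperature times the entropy, each as a change. In electronic energy the barrier is 89.2 kcal/mol, in free energy 86.1 kcal/mol: this step's correction comes to -3.1 kcal/mol. In the 812 steps counted for this class the median correction is -2.1 kcal/mol, four in five from -3.8 kcal/mol to -0.1 kcal/mol; this step's correction lies inside that range. With 2.1 kcal/mol taken off, the electronic barrier met the barrier in free energy within 2.0 kcal/mol in at least four of five counted steps; the same serves for a further step of the class. Here: 89.2 kcal/mol less 2.1 kcal/mol leaves 87.1 kcal/mol, against 86.1 kcal/mol computed: 1.0 kcal/mol apart, inside the margin.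

How often such an estimate holds was counted on some computed cases of the class; for further cases it may hold less often.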